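What can be read off the drawing before anything is calculated? Here is the first reaction: `C/[N+:7]([CH2-:6])=[CH:5]/C.COC(=O)C[C:4]#[C:2]C>>COC(=O)C[C:4]1=[C:2](C)[CH2:6][N:7](C)[C@@H:5]1C`. In the ylide, C5 and C6 both sit on N7, and C5 carries a methyl group. On the alkyne, C2 carries a methyl group and C4 carries a methylene bearing the ester group. C5-C4 and C6-C2 form, and a ring of five atoms closes. The second alkyne is `C[C:2]#[C:4]c1ncco1`, with the same ylide as its partner. An oxazol-2-yl ring now stands on C4 in place of the methylene chain. The change therefore sits directly on an atom that gains a bond.

What should that change do? The forecaster reasoned that the methylene would insulate the ester group from the triple bond, so that this alkyne should behave almost like a plain dialkyl one. The forecaster expected direct conjugation of the oxazole ring with the triple bond to lower the alkyne's empty orbital and to delocalize the developing charge. The forecaster concluded that the oxazol-2-yl member would have the lower barrier and guessed a definite size for the gap.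

What follows is electronic energy at ωB97M-V/def2-TZVP on geometries from B3LYP-D3(BJ)/def2-SVP in the gas phase, with each barrier counted from the complex of the two partners, wherever nothing else is named. On the order of the two barriers, the blind forecast that the oxazol-2-yl member would have the lower barrier holds: the barrier in electronic energy above the complex of the two partners at ωB97M-V/def2-TZVP//B3LYP-D3(BJ)/def2-SVP in the gas phase for the (methoxycarbonyl)methyl member, 8.6 kcal/mol, is higher than that for the oxazol-2-yl member, 6.7 kcal/mol. The blind forecast of 4.0 kcal/mol for the gap by which the oxazol-2-yl member would lie below the other, both barriers taken in electronic energy above the complex of the two partners at ωB97M-V/def2-TZVP//B3LYP-D3(BJ)/def2-SVP in the gas phase, came out 2.1 kcal/mol too large. In the calculation, the barrier in electronic energy above the complex of the two partners at ωB97M-V/def2-TZVP//B3LYP-D3(BJ)/def2-SVP in the gas phase of the oxazol-2-yl member lies 1.9 kcal/mol below that of the (methoxycarbonyl)methyl member.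

The transition states come next, and by bond order is meant the Wiberg bond order in the IAO basis, at B3LYP-D3(BJ)/def2-SVP. The group stands on C4. The next bond to ask about is C5-C4. The share of its change in bond order that C5-C4 has made at the transition state of the oxazol-2-yl member, 13%, is smaller than that at the transition state of the (methoxycarbonyl)methyl member, 21%. And C6-C2, at the methyl end of the alkyne? C6-C2 has made 23% of its change in bond order at the transition state of the (methoxycarbonyl)methyl member, and C6-C2 has made 28% of its change in bond order at the transition state of the oxazol-2-yl member. How do the two bonds compare within the (methoxycarbonyl)methyl member? At the transition state of the (methoxycarbonyl)methyl member, C6-C2 and C5-C4 are about equally far along. How evenly do they change in each member? The synchronicity at the transition state of the (methoxycarbonyl)methyl member, 0.95, is larger than that at the transition state of the oxazol-2-yl member, 0.65. What of the average over both forming bonds? The mean share of their change in bond order that the two forming bonds have made at the transition state of the (methoxycarbonyl)methyl member, 22%, and that at the transition state of the oxazol-2-yl member, 21%, are about the same. Where on the path do the saddle points stand? The transition state is early in both members.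

Where does the step end? The reaction energy in electronic energy between the minima at the two ends of the path at ωB97M-V/def2-TZVP//B3LYP-D3(BJ)/def2-SVP in the gas phase for the (methoxycarbonyl)methyl member, -79.1 kcal/mol, is higher than that for the oxazol-2-yl member, -81.1 kcal/mol.

One question remains: how much of the difference hangs on the method? The (methoxycarbonyl)methyl member has a 7.4 kcal/mol barrier in electronic energy above the complex of the two partners at B3LYP-D3(BJ)/def2-SVP in the gas phase for the (methoxycarbonyl)methyl member. The oxazol-2-yl member has a 5.1 kcal/mol barrier in electronic energy above the complex of the two partners at B3LYP-D3(BJ)/def2-SVP in the gas phase for the oxazol-2-yl member.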